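Notes for later, on one step. What the forecaster could see: the two structures, the bonds that change, the level, the medium and what was asked. What it could not see: any number from the calculation.

The step as drawn is `C[S:4]CC1CC1.C1CC1[CH2:8][Cl:2]>>C[S@+:4](CC1CC1)[CH2:8]C1CC1.[Cl-:2]`. The step drawn here, read from left to right, is a bimolecular alkylation of a sulfide by an alkyl halide to a sulfonium salt. Partner A is `C[S:4]CC1CC1`, which bears S4, and partner B is `[Cl:2][CH2:8]C1CC1`, which bears Cl2 and C8.

Reading the drawing: S4 carries a methyl group and a cyclopropylmethyl group. C8 is a methylene carbon that carries Cl2 and a cyclopropyl ring. The cyclopropyl ring in each molecule has three carbons. S4-C8 forms and C8-Cl2 breaks in the same step, so two neutral molecules go over to a cation and a chloride anion.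

The forecaster reasoned that sulfur would attack C8 while chloride left. It argued that a polar medium should favour the charge-separated transition state over the neutral complex. The forecaster judged sulfur to be a soft, reasonably good nucleophile. The cyclopropyl group was thought to be small enough to leave the approach to C8 open. Its bent bonds should donate into the positive charge developing at C8, and that should bring the barrier somewhat under that of an unactivated primary alkyl chloride. The forecaster judged chloride an adequate leaving group, and it reasoned that the carbon-chlorine bond would need to stretch well before sulfur was tightly engaged. The forecaster concluded that the barrier should be typical of a sulfide with a primary alkyl chloride in a polar medium, somewhat lowered by the cyclopropyl group. The forecaster expected the two bonds to be roughly in balance at the transition state, with the sulfur-carbon bond still long and the carbon-chlorine bond clearly stretched. It concluded that the transition state would be central.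

Now the calculation. Geometry comes in at this point, beginning with the bond that breaks. The calculation starts it from a C8-Cl2 distance of 1.85 Å at the reactant end of the path. The optimised structure has a C8-Cl2 distance of 2.50 Å at the transition state, and the forecast of 2.35 Å for C8-Cl2 came out 0.15 Å too short, which counts as a hit. Then S4 and C8: that same structure has an S4-C8 distance of 2.66 Å, and the forecast of 2.45 Å for S4-C8 came out 0.21 Å too short. The pair ends at an S4-C8 distance of 1.84 Å at the product end of the path.

This structure carries a single imaginary frequency of 256i cm-1. Of the stretching of the two forming and breaking bonds in the imaginary mode, S4-C8 makes up 48%.

Next question: how far has each bond come? Bond orders are Wiberg bond orders in the IAO basis and charges are IAO charges, at B3LYP-D3(BJ)/ma-def2-SVP (with p functions on hydrogen). The computed values are S4-C8 with a bond order of 0.28 at the transition state and C8-Cl2 with a bond order of 0.35. S4-C8 has covered 29% of the way to its product bond order, and C8-Cl2 has covered 63% of the way to its product bond order. The two forming and breaking bonds have made 46% of their change in bond order on average, with a synchronicity of 0.64 at the transition state. The blind forecast that the transition state would be central holds: this is a central transition state. C8-Cl2 is further along than S4-C8 at the transition state. Along the path the bonds change in one stage.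

Now the charges, each atom at both places. S4 goes from a charge of 0.02 e on S4 at the reactant end of the path to a charge of 0.19 e on S4 at the transition state. Cl2 goes from a charge of -0.21 e on Cl2 at the reactant end of the path to a charge of -0.72 e on Cl2 at the transition state. Counted by molecule, partner A has given up 0.23 e of charge at the transition state, and partner B has taken up 0.23 e of charge at the transition state.

Frontier orbitals next: the gap from the HOMO of partner A to the LUMO of partner B at B3LYP-D3(BJ)/ma-def2-SVP (with p functions on hydrogen), 6.3 eV, is smaller than the gap from the HOMO of partner B to the LUMO of partner A at B3LYP-D3(BJ)/ma-def2-SVP (with p functions on hydrogen), 8.3 eV.

Energies come in only now. Unless something else is named, an energy here is an electronic energy at M06-2X/def2-TZVP on geometries from B3LYP-D3(BJ)/ma-def2-SVP (with p functions on hydrogen) in a conductor-like polarizable continuum model of acetonitrile, and a barrier is counted from the complex of the two partners; the geometries were optimised in that medium too. Splitting the climb into the cost of reshaping each partner and what they get back from each other: the electronic distortion energy of partner B at B3LYP-D3(BJ)/ma-def2-SVP (with p functions on hydrogen) in a conductor-like polarizable continuum model of acetonitrile, 18.7 kcal/mol, is larger than that of partner A, 0.2 kcal/mol. The 0.2 kcal/mol of electronic energy to distort partner A, the 18.7 kcal/mol of electronic energy to distort partner B and the electronic interaction energy of -9.2 kcal/mol between them add up to the barrier of 9.7 kcal/mol in electronic energy above the separated molecules at B3LYP-D3(BJ)/ma-def2-SVP (with p functions on hydrogen) in a conductor-like polarizable continuum model of acetonitrile.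

Between the two ends of the path the calculation has a -6.5 kcal/mol reaction energy in electronic energy between the minima at the two ends of the path at M06-2X/def2-TZVP//B3LYP-D3(BJ)/ma-def2-SVP (with p functions on hydrogen) in a conductor-like polarizable continuum model of acetonitrile. That leaves the height of the step, the number all of this was heading for. The calculation gives a barrier in electronic energy above the complex of the two partners at M06-2X/def2-TZVP//B3LYP-D3(BJ)/ma-def2-SVP (with p functions on hydrogen) in a conductor-like polarizable continuum model of acetonitrile that comes to 22.5 kcal/mol. The blind forecast of 24.0 kcal/mol for the barrier in electronic energy above the complex of the two partners at M06-2X/def2-TZVP//B3LYP-D3(BJ)/ma-def2-SVP (with p functions on hydrogen) in a conductor-like polarizable continuum model of acetonitrile came out 1.5 kcal/mol too high, which counts as a hit.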